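Put yourself where the forecaster stood. It could see the structures, the bonds that change and the question asked of them; it could see no number from the calculation. Here is what lay before it: `F[C@H:1]([CH2:4][CH:9]=[CH2:3])[C:7](F)=[CH2:6]>>F/[CH:1]=[C:7](\F)[CH2:6][CH2:3][CH:9]=[CH2:4]`. As drawn, from left to right, this step is a Cope rearrangement.

Read the drawing with me. What is attached to what? C1 carries one fluorine and is bonded to C4 and C7. C7 carries the second fluorine and a double bond to C6. C4 is bonded to C9, which has a double bond to C3. Which bonds must change? C3-C6 forms and C4-C1 breaks. C1-C7 rises to a double bond, and so does C9-C4, while C3-C9 and C7-C6 each drop to a single bond.

So what would you predict from that alone? The forecaster reasoned that the fluorine on C1 would weaken the bond being broken. It reasoned that this fluorine would also stabilise the radical-like character developing in that half. It expected the fluorine on C7 to stabilise the cyclic delocalised array at the saddle point. The forecaster assumed a barrier for the unsubstituted parent as its starting point. It judged that these two fluorines should bring the barrier somewhat below that figure. For the geometry, the forecaster expected C3-C6 to stay near the value it assumed for the parent. It expected the weakened C4-C1 to be the longer of the two. The forecaster concluded that the transition state would be central.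

Now for the calculation, and its convention comes along with it: unless the sentence names something else, read every energy as electronic energy at ωB97M-V/def2-TZVP on geometries from B3LYP-D3(BJ)/def2-SVP in the gas phase and every barrier as measured from the minimum at the reactant end of the path. How high is the climb? The calculation gives a barrier that comes to 42.0 kcal/mol above the minimum at the reactant end of the path, in electronic energy at ωB97M-V/def2-TZVP//B3LYP-D3(BJ)/def2-SVP in the gas phase. The blind forecast of 31.0 kcal/mol for the barrier in electronic energy above the minimum at the reactant end of the path at ωB97M-V/def2-TZVP//B3LYP-D3(BJ)/def2-SVP in the gas phase proved 11.0 kcal/mol too low. And the two ends of the path? Between them lies a reaction energy of 4.4 kcal/mol between the minima at the two ends of the path, in electronic energy at ωB97M-V/def2-TZVP//B3LYP-D3(BJ)/def2-SVP in the gas phase. Does the path pause anywhere on the way? The path has a single stage.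

Next, the bond that breaks. The optimised structures have C4-C1 measuring 1.53 Å at the reactant end of the path, and then C4-C1 measuring 2.02 Å at the transition state. The forecast of 2.12 Å for C4-C1 proved 0.10 Å too long, which counts as a hit.

Now the bond that forms. You find C3-C6 measuring 1.54 Å at the product end of the path, and C3-C6 measuring 2.03 Å at the transition state. The forecast of 1.95 Å for C3-C6 proved 0.08 Å too short, which counts as a hit. Side by side, C3-C6 at the transition state, 2.03 Å, and C4-C1, 2.02 Å, are about the same.

How far has each bond come? You need one more convention for that: charges are IAO charges and bond orders are Wiberg bond orders in the IAO basis, at B3LYP-D3(BJ)/def2-SVP. The calculation shows C3-C6 with a bond order of 0.50 at the transition state and C4-C1 with a bond order of 0.48. Next come C9-C4 with a bond order of 1.43 and C1-C7 with a bond order of 1.32. Then come C3-C9 with a bond order of 1.42 and C7-C6 with a bond order of 1.39. C3-C6 has covered 51% of the way to its product bond order, and C4-C1 has covered 51% of the way to its product bond order. The two forming and breaking bonds have made 51% of their change in bond order on average. Alongside these stands a synchronicity of 1.00 at the transition state. Where does that place the saddle point between the two ends? The blind forecast that the transition state would be central holds: the transition state is central.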